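`COC/[C:3]([CH:1]=[O:4])=[C:5](\C)[CH3:8]`

Notes to self on this step. C1 is an aldehyde carbon: it carries O4 as its carbonyl oxygen and is joined to C3. C3 bears a methoxymethyl group and is double-bonded to C5. C5 bears two methyl groups, and one of them, C8, holds the hydrogen named H8. The step as drawn: `COC/[C:3]([CH:1]=[O:4])=[C:5](\C)[CH3:8]>>COC/[C:3](=[CH:1]/[OH:4])[C:5](C)=[CH2:8]`.

Reading across the arrow, H8 leaves C8 and ends up on O4. So H8-O4 forms and H8-C8 breaks. The rest of the drawing shifts along the chain: C8-C5 rises to a double bond, C3-C1 rises to a double bond, C5-C3 drops to a single bond and C1-O4 drops to a single bond.

As drawn, from left to right, this step is a [1,5] sigmatropic shift of hydrogen from a methyl group, cis to the carbonyl group, to the oxygen of an enone or enal, giving a dienol.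

How hard should that be from the structures alone? The forecaster reasoned that the cyclic path of the hydrogen should help the barrier. It reasoned that a strong methyl carbon-hydrogen bond with no polar assistance would still have to be paid for, but it was probably mistaken about this bond, which is allylic and is weakened and acidified by the enal. It thought the methoxymethyl group and the other methyl group would act only as spectators.

For the energy of the product, the forecaster reasoned that the step would give up the strong carbon-oxygen double bond. It thought conjugation of the new hydroxyl-bearing double bond would repay that only partly. It also expected that moving the other double bond out to a terminal position would add a little more cost, so the step should end uphill.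

Now the height of the saddle point. Unless the sentence names something else, read every energy as electronic energy at ωB97M-V/def2-TZVP on geometries from B3LYP-D3(BJ)/def2-SVP in the gas phase and every barrier as measured from the reactant at its lowest located minimum. The calculation arrives at a barrier that comes to 29.6 kcal/mol in electronic energy above the reactant at its lowest located minimum at ωB97M-V/def2-TZVP//B3LYP-D3(BJ)/def2-SVP in the gas phase. The blind forecast of 32.0 kcal/mol for the barrier in electronic energy above the reactant at its lowest located minimum at ωB97M-V/def2-TZVP//B3LYP-D3(BJ)/def2-SVP in the gas phase turned out 2.4 kcal/mol too high.

Next question: what do other levels give on the same geometries? With the saddle point and the minima on both sides kept as optimised at B3LYP-D3(BJ)/def2-SVP, the barrier in electronic energy above the reactant at its lowest located minimum in the gas phase comes to 26.6 kcal/mol at B3LYP-D3(BJ)/def2-SVP, 30.1 kcal/mol at B3LYP-D3(BJ)/6-31G(d), 30.0 kcal/mol at ωB97X-D/6-311+G(d,p), 28.4 kcal/mol at ωB97X-D/def2-SVP and 29.6 kcal/mol at ωB97M-V/def2-TZVP. Going through the shifts one at a time, from B3LYP-D3(BJ)/def2-SVP to B3LYP-D3(BJ)/6-31G(d)//B3LYP-D3(BJ)/def2-SVP the barrier, counted from the reactant at its lowest located minimum, rises by 3.5 kcal/mol; both barriers are in electronic energy in the gas phase. Likewise, from B3LYP-D3(BJ)/def2-SVP to ωB97X-D/6-311+G(d,p)//B3LYP-D3(BJ)/def2-SVP the barrier, counted from the reactant at its lowest located minimum, rises by 3.4 kcal/mol; both barriers are in electronic energy in the gas phase. And from B3LYP-D3(BJ)/def2-SVP to ωB97X-D/def2-SVP//B3LYP-D3(BJ)/def2-SVP the barrier, counted from the reactant at its lowest located minimum, rises by 1.8 kcal/mol; both barriers are in electronic energy in the gas phase.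

What does a continuum solvent do to the same saddle point? For acetonitrile, at B3LYP-D3(BJ)/def2-SVP, in electronic energy, a conductor-like polarizable continuum model of acetonitrile in place of the gas phase raises the barrier, counted from the reactant at its lowest located minimum, by 1.7 kcal/mol. Beside that stands a second model: at B3LYP-D3(BJ)/def2-SVP, in electronic energy, the SMD (solvation model based on density) continuum model of acetonitrile in place of the gas phase raises the barrier, counted from the reactant at its lowest located minimum, by 1.3 kcal/mol. For toluene, at B3LYP-D3(BJ)/def2-SVP, in electronic energy, a conductor-like polarizable continuum model of toluene in place of the gas phase moves the barrier, counted from the reactant at its lowest located minimum, by 0.9 kcal/mol: the two values count as about the same. The other toluene model gives this: at B3LYP-D3(BJ)/def2-SVP, in electronic energy, the SMD (solvation model based on density) continuum model of toluene in place of the gas phase moves the barrier, counted from the reactant at its lowest located minimum, by 0.7 kcal/mol: the two values count as about the same.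

Where does the step lead once the hydrogen sits on O4? The step has a reaction energy that comes to 7.0 kcal/mol in electronic energy between the minima at the two ends of the path at ωB97M-V/def2-TZVP//B3LYP-D3(BJ)/def2-SVP in the gas phase. It also has a reaction energy that comes to 8.6 kcal/mol in electronic energy between the minima at the two ends of the path at B3LYP-D3(BJ)/def2-SVP in the gas phase. The calculation further assigns it a reaction energy that comes to 8.3 kcal/mol in electronic energy between the reactant and the product, each at its lowest located minimum at ωB97M-V/def2-TZVP//B3LYP-D3(BJ)/def2-SVP in the gas phase. The blind forecast of 12.0 kcal/mol for the reaction energy in electronic energy between the reactant and the product, each at its lowest located minimum at ωB97M-V/def2-TZVP//B3LYP-D3(BJ)/def2-SVP in the gas phase turned out 3.7 kcal/mol too high.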